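`C1CC1[N+:8](=[CH2:9])[O-:2].N#CC[CH:6]=[CH2:5]`

Bonds to make come at the top of my list. C9-C6 forms. O2-C5 forms. Nothing is marked as breaking outright. C9-N8 drops to a single bond, and C6-C5 drops to a single bond as well.

Now the molecules. One partner is `C1CC1[N+:8](=[CH2:9])[O-:2]`. Its nitrogen N8 carries a cyclopropyl ring and a formal positive charge. O2 carries the formal negative charge. C9 is a methylene end. The other partner is `N#CC[CH:6]=[CH2:5]`. Its alkene has the methylene end C5 and the carbon C6, and C6 holds the chain that ends in the cyano group.

I join the ends. C9 goes to C6, and O2 goes to C5. The product is `N#CC[C@H:6]1[CH2:9][N:8](C2CC2)[O:2][CH2:5]1`. As drawn it holds a five-membered ring, with the cyclopropyl ring still on nitrogen.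

At the saddle point the reacting atoms form a ring of five atoms, and the shape is exo. The geometries I work with, the saddle point and the minima on both sides, were optimised at B3LYP-D3(BJ)/def2-SVP in the gas phase. Every other level is a single point on those geometries.

What is open? How high is the barrier at the geometry's own level? What does each other level give for this same saddle point? How does each differ from the geometry's own level?

I fix the convention before any energy: barriers are counted from the separated molecules; unless something else is named they are given in electronic energy, in the gas phase, at B3LYP-D3(BJ)/def2-SVP.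

I start with the geometry's own level. The calculation finds an 8.7 kcal/mol barrier in electronic energy above the separated molecules at B3LYP-D3(BJ)/def2-SVP in the gas phase.

Next, the same functional name with the dispersion term left off. I get a 15.9 kcal/mol barrier in electronic energy above the separated molecules at B3LYP/def2-SVP//B3LYP-D3(BJ)/def2-SVP in the gas phase. With the other basis set, the computed value is a 15.1 kcal/mol barrier in electronic energy above the separated molecules at B3LYP/6-31G(d)//B3LYP-D3(BJ)/def2-SVP in the gas phase.

On to the next family. One single point yields a 9.9 kcal/mol barrier in electronic energy above the separated molecules at M06-2X/6-31G(d)//B3LYP-D3(BJ)/def2-SVP in the gas phase. Its companion yields a 14.4 kcal/mol barrier in electronic energy above the separated molecules at M06-2X/def2-TZVP//B3LYP-D3(BJ)/def2-SVP in the gas phase.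

One level is left, and it returns a 7.1 kcal/mol barrier in electronic energy above the separated molecules at PBE0-D3(BJ)/def2-SVP//B3LYP-D3(BJ)/def2-SVP in the gas phase.

Now the shifts, same order. For the dispersion term: at B3LYP-D3(BJ)/def2-SVP, in electronic energy, the D3(BJ) dispersion term lowers the barrier, counted from the separated molecules, by 7.2 kcal/mol. In electronic energy in the gas phase, the change from B3LYP-D3(BJ)/def2-SVP to B3LYP/6-31G(d)//B3LYP-D3(BJ)/def2-SVP raises the barrier, counted from the separated molecules, by 6.4 kcal/mol. In electronic energy in the gas phase, the change from B3LYP-D3(BJ)/def2-SVP to M06-2X/6-31G(d)//B3LYP-D3(BJ)/def2-SVP raises the barrier, counted from the separated molecules, by 1.2 kcal/mol. In electronic energy in the gas phase, the change from B3LYP-D3(BJ)/def2-SVP to M06-2X/def2-TZVP//B3LYP-D3(BJ)/def2-SVP raises the barrier, counted from the separated molecules, by 5.7 kcal/mol. In electronic energy in the gas phase, the change from B3LYP-D3(BJ)/def2-SVP to PBE0-D3(BJ)/def2-SVP//B3LYP-D3(BJ)/def2-SVP lowers the barrier, counted from the separated molecules, by 1.6 kcal/mol.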